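`CC(=O)N1[CH2:6][CH:3]=[C:8](c2ccc(Br)cc2)[CH2:7]1`

Which bonds change in this step, and what does its barrier come to? Let us start with what sits around the atoms that react. The ring nitrogen carries an acetyl group, and its two ring neighbours are C6 and C7, both methylene carbons. C6 has C3 as its other ring neighbour, a carbon that bears one hydrogen and is joined by a double bond to C8. C8 stands between C3 and C7 in the ring, and it bears a phenyl ring with a bromine para to the bond to C8. Here is the step as drawn: `CC(=O)N1[CH2:6][CH:3]=[C:8](c2ccc(Br)cc2)[CH2:7]1>>CC(=O)n1[cH:6][cH:3][c:8](-c2ccc(Br)cc2)[cH:7]1.[H][H]`. The step drawn here, read from left to right, is a loss of dihydrogen from a five-membered ring (a 1,4-elimination across the ring). The hydrogens that leave are H6 on C6 and H7 on C7, one from each methylene carbon. The C6-H6 bond breaks, and the C7-H7 bond breaks. The H6-H7 bond forms, and that pair departs as the second product, dihydrogen. Within the ring, C6-C3 rises to a double bond, C8-C7 rises to a double bond, and C3-C8 drops to a single bond. What is new in the organic product is a pyrrole ring, in which C6 and C7 each bear one hydrogen. On geometries from B3LYP-D3(BJ)/def2-SVP throughout: electronic energies in the gas phase, with barriers from the reactant at its lowest located minimum. From M06-2X/def2-TZVP to ωB97M-V/def2-TZVP this step's barrier goes from 62.1 kcal/mol to 60.7 kcal/mol: by -1.4 kcal/mol. In its class the 266 steps computed alike have a median move of -1.1 kcal/mol; eight of ten moves range from -1.7 kcal/mol to -0.9 kcal/mol: this step lies inside that span. The ωB97M-V/def2-TZVP barrier of a next step computed alike is estimated from its M06-2X/def2-TZVP barrier by adding the class's median, and 0.6 kcal/mol is the allowance: it held in eight of ten or more of these steps. By themselves this step's two barriers differ by 1.4 kcal/mol; counting the median in, the sum is 61.0 kcal/mol, the distance 0.3 kcal/mol: within the allowance. This step does not belong to the 266 steps counted.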